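Two bonds change in `c1cc(C2CCCC2)c[c:2]([N+:3]#[C-:9])c1>>c1cc(C2CCCC2)c[c:2]([C:9]#[N:3])c1`: C2-C9 forms and C2-N3 breaks. C2 is the ring carbon that carries the reacting group, N3 is the nitrogen bonded to it in the reactant, and C9 is the terminal carbon of the group in the reactant.

I read the two sides the way I read any pair of structures at the bench: count the atoms, then look for what has changed places. The atoms are identical on both sides, and no reagent stands on the arrow. One molecule goes in and one isomer comes out, with nothing added and nothing leaving. The reactant is an aryl isocyanide, with the ring bonded through nitrogen. The product is an aryl nitrile, with the ring bonded through carbon.

Now take the three atoms one at a time. In the reactant, C2 holds its two ring neighbours and N3; in the product, it holds its two ring neighbours and C9. N3 is bonded to C2 and C9 in the reactant, and to C9 alone in the product. C9 is bonded to N3 alone in the reactant, and to N3 and C2 in the product. N3 and C9 are joined by a triple bond as drawn on both sides, and what differs is which end of that pair holds the ring. The reactant is drawn with a formal plus on N3 and a formal minus on C9. The product is drawn with neither, and N3 is the terminal nitrogen of a cyano group.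

The benzene ring has six carbons. The cyclopentyl group is a saturated ring of five carbons. It stands meta to C2, with one ring carbon between them. No bond to the cyclopentyl group changes.

So what does it cost to pass the ring from N3 to C9?

No structure was relaxed in a solvent: each number there rests on single points at the gas-phase geometries and is set against the gas phase; energies are electronic, at B3LYP-D3(BJ)/def2-SVP, the barrier counted from the minimum at the reactant end of the path; 0.5 kcal/mol or less counts as about the same.

The calculation gives a barrier of 42.1 kcal/mol in the gas phase for this step.

For acetonitrile, the conductor-like model raises the barrier by 0.1 kcal/mol; SMD lowers it by 0.6 kcal/mol: the first counts as about the same as in the gas phase.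

C2 stays part of the benzene ring on both sides of the arrow.

For toluene, the conductor-like model raises the barrier by 0.1 kcal/mol; SMD lowers it by 0.3 kcal/mol: both count as about the same as in the gas phase.

The cyclopentyl group stays on its own ring carbon on both sides as well.

Acetonitrile and toluene leave the barrier about where the other does, 0.0 kcal/mol apart, both in the conductor-like model.

The charges are IAO charges.

The labelled atoms are C2, the ring carbon, N3, the nitrogen bonded to it in the reactant, and C9, the terminal carbon of the group in the reactant; at these atoms C2-C9 forms and C2-N3 breaks.

The labelled atoms bear about as much charge, whatever its sign, at the transition state as at the reactant end of the path.

In every 100 steps computed alike whose labelled atoms bear about as much charge, signs aside, at the transition state, acetonitrile in the conductor-like model lowers the barrier in 51, raises it in 16 and leaves it about the same in 33: this step belongs to the 33 with about the same barrier; in SMD acetonitrile lowers this step's barrier.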